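Let us put the two reactants on the board, `[O:7]=[CH2:2]` and `C[CH2:1][C:9](N)(O)[OH:3]`, and read what sits where. C9 is a tetrahedral carbon that carries four things: an amino group, a hydroxyl group that takes no part, the hydroxyl group made of O3 and H3, and the ethyl group, bonded through C1. C1 is a methylene carbon with a methyl group on its other side. The small reactant is only a carbonyl group, C2 doubly bonded to O7, with two hydrogens on C2.

Now the products, `N[C:9](O)=[O:3]` and `C[CH2:1][CH2:2][OH:7]`. Setting the two sides next to each other, we can list the changes. C2-C1 forms and O7-H3 forms. C1-C9 breaks and H3-O3 breaks. C9-O3 rises to a double bond, and C2-O7 drops to a single bond. The six reacting atoms, C1, C9, O3, H3, O7 and C2, make a ring of six at the saddle point.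

What would one expect from the drawing alone? The forecaster reasoned that C9 should gain from becoming a carbonyl carbon, and that the ethyl group would have to be handed over to C2 with carbanion-like character on C1. It thought a plain alkyl group would be a poor migrating group, so the climb should be costly. The forecaster held that the amino and hydroxyl groups on C9 should push electrons toward the breaking carbon-carbon bond, and that the small carbonyl partner should be a very reactive acceptor. For the hydrogen, the forecaster argued that O3 would already be turning into a carbonyl oxygen as the carbon-carbon bond gives. It therefore expected H3 to be stretched away from O3 while its new bond to O7 would still be long. It guessed that the breaking oxygen-hydrogen bond would be further along than the forming one.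

How does the ring look at the saddle point? The calculation gives 2.38 Å for C2-C1 and 1.71 Å for O7-H3 and 2.30 Å for C1-C9 and 0.99 Å for H3-O3 at the transition state. For the hydrogen's new partner, the forecast of 1.34 Å for O7-H3 came out 0.37 Å too short. For its old partner, the forecast of 1.12 Å for H3-O3 came out 0.13 Å too long, which counts as a hit.

To ask how far each bond has come we need a yardstick: the bond orders are of Wiberg's kind, in the IAO basis and the charges are IAO charges, at B3LYP-D3(BJ)/def2-SVP on the data set's geometries. For the two carbon-carbon bonds the calculation finds that C1-C9 has made 63% of its change in bond order at the transition state, and C2-C1 has made 32% of its change in bond order. Put side by side, at the transition state, C1-C9 is further along than C2-C1. For the two bonds to hydrogen, H3-O3 has made 16% of its change in bond order at the transition state, and O7-H3 has made 14% of its change in bond order. The blind forecast that H3-O3 would be further along than O7-H3 at the transition state stays open: the calculation does not settle it. Comparing carbon with hydrogen, at the transition state, C1-C9 is further along than H3-O3, and at the transition state, C2-C1 is further along than O7-H3. Over the whole ring, the four forming and breaking bonds have made 31% of their change in bond order on average at the transition state, and the transition state is early.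

What does C1 carry while it sits between its two carbon partners? The calculation puts -0.46 e on C1 at the transition state, next to 0.57 e on C9 and 0.09 e on C2.

Now we can ask how high the climb is, and we fix the convention before any energy goes on the board: barriers are counted from the separate reactants, each as the data set optimised it on its own; unless something else is named they are given in electronic energy, in the gas phase, at B3LYP-D3/TZVP. The energies are the RGD1 data set's own, at B3LYP-D3/TZVP; the set assigned the saddle point to this reaction with a trained classifier and reports no path followed from it at a DFT level; bond orders and charges are ours, at B3LYP-D3(BJ)/def2-SVP on the data set's geometries. The calculation gives a 47.3 kcal/mol barrier in electronic energy at B3LYP-D3/TZVP in the gas phase (above the separate reactants, each as the data set optimised it on its own). Held against that number, the blind forecast of 40.0 kcal/mol for the barrier in electronic energy at B3LYP-D3/TZVP in the gas phase (above the separate reactants, each as the data set optimised it on its own) came out 7.3 kcal/mol too low. How do the two sides compare? The calculation gives a reaction energy of -21.9 kcal/mol in electronic energy at B3LYP-D3/TZVP in the gas phase (between the molecules of the two sides, each as the data set optimised it on its own). For the way back, the calculation gives a reverse barrier of 69.2 kcal/mol in electronic energy at B3LYP-D3/TZVP in the gas phase (above the separate products, each as the data set optimised it on its own).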